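Question: for the rearrangement `[H]/N=[C:4](/C/[N:5]=[N:9]/C)[NH:3]C>>[H]/N=[C:4]1/C[N:5]1[N:9](C)[NH:3]C`, in what sequence do the bonds change, where does the transition state lie, and how high is the barrier?

Start with what the drawn structures show. In the reactant `[H]/N=[C:4](/C/[N:5]=[N:9]/C)[NH:3]C`, C4 is the carbon of an amidine unit. It carries a double bond to an imine nitrogen that bears hydrogen, a single bond to N3, and a single bond to a methylene group. N3 bears one hydrogen and one methyl group. The methylene group links C4 to N5, and N5 is doubly bonded to N9, which carries a methyl group of its own. In the product `[H]/N=[C:4]1/C[N:5]1[N:9](C)[NH:3]C`, C4, the methylene carbon and N5 make up a three-membered ring, the imine double bond stays outside that ring, and N5 carries a chain that runs through N9 to N3.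

Three bonds must therefore change as drawn. C4-N5 forms. N3-N9 forms. N3-C4 breaks. In addition N5-N9 drops to a single bond. The reacting atoms N3, C4, N5 and N9 form a ring of four atoms at the transition state.

What would one expect from the structures alone? The forecaster reasoned that C4 could accept the lone pair of N5 in the way an imine carbon accepts a nucleophile. It therefore expected the ring closure to develop first, and it expected the departure of N3 from C4 to come only afterwards. The forecaster pictured N3 being handed across to N9 as it leaves, so that the path would run in two stages through a single saddle point. The forecaster judged that the first event would be advanced and the second only beginning at the energy maximum, so it expected a central transition state. The forecaster thought that giving up an amidine bond for a nitrogen-nitrogen single bond and a small ring should cost a good deal of energy.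

Now follow the path from the reactant end. Two conventions come in here: the level is B3LYP-D3(BJ)/def2-SVP in the gas phase and the energies are given in electronic energy, unless something else is named; a barrier is counted from the minimum at the reactant end of the path; bond orders are Wiberg bond orders in the IAO basis and charges are IAO charges. The thing to look at in the opening part of the stretch is the distance between the two nitrogen atoms that are to be joined, set beside the two bonds at C4: 25% into the stretch of the path in which the bonds change, the electronic energy at B3LYP-D3(BJ)/def2-SVP in the gas phase stands at 67.3 kcal/mol above the minimum at the reactant end of the path; C4-N5 is 2.14 Å long (bond order 0.05), N3-N9 is 1.80 Å long (0.39), N3-C4 is 1.53 Å long (0.91).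

Where is the top? The calculation finds that the transition state lies at 59% of the stretch of the path in which the bonds change. The climb comes out as a barrier of 90.7 kcal/mol in electronic energy above the minimum at the reactant end of the path at B3LYP-D3(BJ)/def2-SVP in the gas phase. On the same geometries the calculation gives a barrier of 91.4 kcal/mol in electronic energy above the minimum at the reactant end of the path at ωB97M-V/def2-TZVP//B3LYP-D3(BJ)/def2-SVP in the gas phase. On the height: the blind forecast of 50.0 kcal/mol for the barrier in electronic energy above the minimum at the reactant end of the path at B3LYP-D3(BJ)/def2-SVP in the gas phase came out 40.7 kcal/mol too low. On the position: the blind forecast that the transition state would be central does not hold: judged by how far the bond changes have come, the transition state is late.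

Beyond the top, the bonds to watch are the two at C4, the one that closes the ring and the one that lets N3 go: 74% into the stretch of the path in which the bonds change, the electronic energy at B3LYP-D3(BJ)/def2-SVP in the gas phase stands at 86.1 kcal/mol above the minimum at the reactant end of the path; C4-N5 is 1.74 Å long (bond order 0.69), N3-N9 is 1.43 Å long (0.99), N3-C4 is 2.04 Å long (0.25).

Do the bonds change one after the other? For the two new bonds the calculation shows that along the path N3-N9 changes before C4-N5. The forecast that the ring would close before N3 bonds to N9 therefore does not hold. On the ring closure against the loss of N3 from C4: the blind forecast that C4-N5 would change before N3-C4 along the path is one that the bond orders lean against: they put the breaking of N3-C4 slightly ahead, though not by enough on every measure for a firm call. On the shape of the path: the forecast that the path would run in two stages does not hold: the path runs in one stage.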